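Which bonds change in this step? Here it is, drawn from start to end: `[Pd:1]([Br:3])(<-[C:6]1N(C(=C(C)N1C)C)C)[C@H:2](C(=O)OC)[CH2:5]c1ccccc1OCC(=O)c1ccc(Cl)cc1>>[PdH:1]<-1(<-[CH:2](C(OC)=O)=[CH:5]1c1c(OCC(=O)c2ccc(Cl)cc2)cccc1)([Br:3])<-[C:6]1N(C(=C(C)N1C)C)C`

As drawn, Pd1-H5 forms, and C5-H5 breaks; C5 joins Pd1 as part of the bound alkene. The step is a beta-hydride elimination at palladium. The ligands on Pd1 at the start include a tetramethyl imidazolylidene carbene and bromide. C2 carries the ester, and C5 carries the aryl ring, whose neighbouring ring position bears the oxygen chain that ends in the chloroaryl ketone. A neural network potential named OrbMol v2 supplied energies and coordinates. It is not drawn, but at the start H5 and C5 are already held by Pd1, an agostic contact. At the start C2 stands across Pd1 from C6, at the end the former H5 from Br3, and no rearranged form was computed. The bound alkene ends with its two groups on opposite sides of the double bond.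

Here is the blind forecast. Given the drawing, the kind of step and a note on the starting form, and no number, the forecaster reasoned that most of the reorganisation had already been paid for, with no ligand to leave and no rotation needed, and that a short slide of H5 from C5 onto Pd1 pointed to a small barrier. The forecaster judged that the strongly donating carbene opposite C2 weakened the Pd1-C2 bond and eased the turn of the alkyl into a side-on alkene, while bromide, a weak donor opposite the arriving H5, suited a forming hydride. The forecaster also counted the weak benzylic C5-H5 bond and a developing alkene conjugated with both the aryl ring and the ester as further help. Against that, the forecaster weighed the withdrawing ester on C2, which strengthened the palladium-carbon bond, the neutral bromide complex, which held the agostic contact only moderately, and the slight crowding from the ortho alkoxy group, and set the remote chloroaryl ketone aside. Finally, the forecaster placed the saddle point somewhat late in hydrogen transfer, with Pd1-H5 almost a full hydride bond and C5-H5 heavily stretched.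

Now for what the calculation found. OrbMol v2 imitates ωB97M-V/def2-TZVPD; a small network trained at this level on similar steps corrected the electronic energies. Take the energies first. Barriers start from the starting minimum, in gas-phase electronic energy, except where stated. The step crosses a 2.5 kcal/mol barrier in electronic energy. The barrier is that of a single initial conformer. Alongside it stands a barrier of 1.4 kcal/mol in free energy (298 K, one atmosphere, low modes treated after Grimme). The correction enters the electronic energy only, and the thermal terms are the potential's own. The forecast of 6.0 kcal/mol for the barrier in electronic energy proved 3.5 kcal/mol too high. The end lies at -0.9 kcal/mol in electronic energy against the start, which counts as level. In free energy at 298 K the end lies at -1.8 kcal/mol against the start. One barrier of the step, forward or back, lies near the method's error. Electronic energies hold no zero-point energy, while a hydrogen moves in this step.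

Turn next to the frame around the moving atom. Pd1-C5 moves from 2.29 Å in the first minimum to 2.23 Å in the transition structure. In the first minimum Pd1-C2 is 2.04 Å, at the transition state 2.13 Å, in the second minimum 2.23 Å. In the first minimum C2-C5 is 1.48 Å, at the transition state 1.41 Å, in the second minimum 1.37 Å. Pd1-Br3 runs from 2.45 Å through 2.50 Å in the transition state to 2.55 Å. Pd1-C6 runs from 2.07 Å in the first minimum to 2.03 Å at the transition state and to 1.99 Å in the second minimum.

Last comes the hydrogen itself, starting with the bond it leaves. C5-H5 passes from 1.21 Å in the first minimum to 1.66 Å at the transition state. The guess of 1.50 Å for C5-H5 in the transition state proved 0.16 Å too short. Then follow it onto the metal. Pd1-H5 moves from 1.56 Å in the transition state to 1.54 Å in the second minimum. The forecast of 1.60 Å for Pd1-H5 at the transition state ended up 0.04 Å too long.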